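Look at the drawn reactant, `C[C:9]1=[C:2](C)C[O:4][C:1](=O)O1`, and take stock of what sits where. It is a ring of six atoms. C9 and C2 are joined by a double bond, and each of them carries a methyl group. C9 is bonded to a ring oxygen that leads on to the carbonyl carbon C1. C2 is bonded to a methylene group, and that methylene carries O4, which is in turn bonded to C1. In the product, `C[C:9]1([C:2]2(C)C[O:4]2)O[C:1]1=O`, you find two rings of three atoms each, joined through the bond between C9 and C2. What has to happen? C1-C9 forms, C2-O4 forms, C1-O4 breaks, and C9-C2 drops to a single bond. No atom leaves the molecule.

What would you say about this with only the drawings in hand? A forecaster who saw no number expected the step to cost a great deal of energy. The forecaster reasoned that the delocalisation of the double bond with its oxygen and of the carbonate would be given up for two small rings. From that the forecaster concluded that the transition state should lie late, close to the product. On the sequence, the forecaster pictured the double bond attacking C1 through C9, with positive character expected on the methyl-bearing C2. The forecaster thought that O4 would close onto C2 only once C1-O4 had loosened. So it expected C1-C9 to change before C2-O4, and it expected a single transition state on a path that would run in two stages. The barrier, the forecaster argued, should be very large.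

Now walk the path from the reactant end. Two conventions come before anything else. On energies, barriers are counted from the minimum at the reactant end of the path; unless something else is named they are given in electronic energy, in the gas phase, at B3LYP-D3(BJ)/def2-SVP. On bonding, by bond order is meant the Wiberg bond order in the IAO basis, by charge the IAO charge.

Where do the four reacting atoms stand at the start of the stretch? Watch the gap between C1 and C9, and the bond that still ties O4 to C1: at 2% of the stretch of the path in which the bonds change the electronic energy at B3LYP-D3(BJ)/def2-SVP in the gas phase is 37.8 kcal/mol above the minimum at the reactant end of the path, with C1-C9 at 1.98 Å (bond order 0.08), C2-O4 at 2.21 Å (0.01), C1-O4 at 1.46 Å (0.97).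

Next, go to the middle of the stretch and look at the same three contacts, with O4 now placed between its old partner C1 and its new partner C2: at 50% of that stretch the energy is 92.9 kcal/mol, with C1-C9 at 1.59 Å (bond order 0.61), C2-O4 at 1.97 Å (0.34), C1-O4 at 1.88 Å (0.41).

How high is the top? The path's own summit amounts to a 92.9 kcal/mol barrier in electronic energy above the minimum at the reactant end of the path at B3LYP-D3(BJ)/def2-SVP in the gas phase. A single-point energy on the same geometries yields a 92.3 kcal/mol barrier in electronic energy above the minimum at the reactant end of the path at ωB97M-V/def2-TZVP//B3LYP-D3(BJ)/def2-SVP in the gas phase. On the height, then: the blind forecast of 62.0 kcal/mol for the barrier in electronic energy above the minimum at the reactant end of the path at B3LYP-D3(BJ)/def2-SVP in the gas phase was 30.9 kcal/mol too low.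

Where on the path does that summit sit? The transition state comes at 52% of the stretch of the path in which the bonds change. The blind forecast that the transition state would be late does not hold: judged by how far the bond changes have come, the transition state is central.

Do the changes at C1 keep pace with each other? In the calculation, along the path C1-C9 and C1-O4 change together. As for the closure of the ring at O4, the blind forecast that C1-C9 would change before C2-O4 along the path has the numbers leaning in its favour: they put C1-C9 ahead, though not by enough on every measure for a firm call.

That leaves the profile of the path as a whole. The forecast that the path would run in two stages does not hold: the path runs in one stage.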